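Note to self, start with the ring: at the saddle point of `Fc1ccccc1[C:2]#[N+:1][O-:5].C1[CH:9]=[CH:7]1>>Fc1ccccc1[C:2]1=[N:1][O:5][C@@H:7]2C[C@H:9]12` the reacting atoms form a ring of five atoms, C2, N1, O5, C7 and C9.

Now the two partners as drawn. One is a nitrile oxide, `[O-:5][N+:1]#[C:2]c1ccccc1F`. Its reacting part is a chain of three atoms, C2, N1 and O5, with a triple bond between C2 and N1, a formal plus on N1 and a formal minus on O5. C2 also carries the aryl ring, and the fluorine stands ortho to the ring carbon bonded to C2.

The other partner is cyclopropene, `[CH:7]1=[CH:9]C1`: a three-membered ring of C7, C9 and one methylene carbon, with the double bond between C9 and C7. The two alkene carbons are equivalent as drawn, so the labels only tell them apart once each has its new neighbour.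

Now go through the atoms. The chain has two ends, C2 and O5, and the alkene offers two carbons. Joining end to carbon, C2 to C9 and O5 to C7, closes the ring and gives `Fc1ccccc1[C:2]1=[N:1][O:5][C@@H:7]2C[C@H:9]12`. Neighbour count: C2 goes from two to three, O5 from one to two, C7 and C9 each from three to four, and N1 stays at two. Nothing leaves, so every atom on the left ends up in the one product. The drawn product has a ring of five atoms fused to the three-membered ring, and the two rings share C7 and C9. The formal charges on N1 and O5 are gone there. O5-N1 is drawn as a single bond on both sides of the arrow. The aryl ring and the methylene carbon stay outside the list of changing bonds.

Energies are electronic, at B3LYP-D3(BJ)/def2-SVP; the barrier is counted from the complex of the two partners; each number in a solvent rests on single points at the gas-phase geometries and is set against the gas phase; 0.5 kcal/mol or less counts as about the same.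

For this step the calculation finds a barrier of 10.6 kcal/mol in the gas phase.

The conductor-like model raises the barrier by 0.4 kcal/mol in acetonitrile and raises it by 0.2 kcal/mol in toluene: both count as about the same as in the gas phase.

SMD raises the barrier by 0.5 kcal/mol in acetonitrile and raises it by 0.6 kcal/mol in toluene: the first counts as about the same as in the gas phase.

The conductor-like model and SMD lie within 0.5 kcal/mol of each other in the barrier, for each solvent.

By charge is meant the IAO charge.

The labelled atoms are, as drawn, C2, N1 and O5 of the nitrile oxide and the alkene carbons C7 and C9 of cyclopropene; at them C2-C9 and O5-C7 form, C2-N1 drops to a double bond and C9-C7 drops to a single bond.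

The labelled atoms bear about as much charge, whatever its sign, at the transition state as at the reactant end of the path.

In every 100 steps computed alike whose labelled atoms bear about as much charge, signs aside, at the transition state, acetonitrile in the conductor-like model lowers the barrier in 51, raises it in 16 and leaves it about the same in 33: this step belongs to the 33 with about the same barrier; in SMD acetonitrile leaves this step's barrier about the same.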